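The bonds that have to be made and broken carry the atom labels of the drawn reaction `CC(=O)OC[C:8](=[CH2:3])[CH-:6][N+:1]#[C:5]C>>CC(=O)OC[C:8]1=[CH:6][N:1]=[C:5](C)[CH2:3]1`. As drawn, from left to right, this step is a 1,5-electrocyclisation of a C-vinyl nitrile ylide. On the left stands an open chain. C8 is joined to C3, a terminal methylene carbon, by a double bond and to C6 by a single bond, and its third substituent is a methylene group that bears the oxygen of an acetate ester. C6 has one hydrogen and the formal negative charge. Its neighbour N1 has the formal positive charge and is triply bonded to C5, which carries a methyl group. On the right stands a neutral molecule with a five-membered ring, running C8, C6, N1, C5, C3, in which nitrogen is the one heteroatom. The new bond is C5-C3, and it joins the two ends of the chain. No bond between two atoms is lost outright. C8-C3 drops to a single bond, and C6-C8 rises to a double bond. C5-N1 is triple on the left and double on the right. The two formal charges of the left side are gone on the right. Each reaction energy is taken between the reactant and the product, each at its lowest located minimum; one set of geometries, optimised at B3LYP-D3(BJ)/def2-SVP, serves both levels; the comparison is of electronic energies in the gas phase. From M06-2X/def2-TZVP to ωB97M-V/def2-TZVP this step's reaction energy goes from -45.2 kcal/mol to -49.3 kcal/mol: a shift of -4.1 kcal/mol. Over 99 counted steps of this class, the shift has its median at -3.9 kcal/mol; -4.2 kcal/mol to -3.2 kcal/mol holds eight of ten; among those counted, this step lies inside that span. For a further step in this class, take 3.9 kcal/mol off its reaction energy at M06-2X/def2-TZVP to estimate the one at ωB97M-V/def2-TZVP, give or take 0.7 kcal/mol (how far that span reaches from its median); the margin tells how well the one level can stand in for the other in this class, not how accurate either is. This step by the rule: -45.2 kcal/mol less 3.9 kcal/mol comes to -49.1 kcal/mol; the value computed at ωB97M-V/def2-TZVP is -49.3 kcal/mol; the difference, 0.2 kcal/mol, is inside the margin.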